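Which bonds have to be made and which broken, between which labelled atoms, in the step `O=c1o[cH:7][cH:2][cH:3][cH:4]1.CC(=O)/[CH:1]=[CH:6]/C(F)(F)F>>CC(=O)[C@H:1]1[C@@H:4]2C(=O)O[C@@H:7]([CH:2]=[CH:3]2)[C@@H:6]1C(F)(F)F`, and what sits at the reacting atoms?

As drawn, from left to right, this step is a Diels-Alder reaction of a 2-pyrone with an alkene.

Two bonds have to be made: C4-C1 and C7-C6. As drawn, no atom leaves its partner; what is lost are double bonds. C1-C6 drops to a single bond. C4-C3 and C2-C7 each drop to a single bond, and C3-C2 rises to a double bond.

The left-hand molecule is the pyrone, a six-membered ring of five carbons and one oxygen, with a carbonyl group on the carbon next to that oxygen. C7 is bonded to the ring oxygen and carries one hydrogen; C4 is bonded to the carbonyl carbon and carries one hydrogen. The second molecule is a trans alkene: C1 bears an acetyl group and one hydrogen, C6 a trifluoromethyl group and one hydrogen. C4, beside the carbonyl carbon, bonds to the acetyl-bearing C1, and C7, beside the ring oxygen, bonds to the trifluoromethyl-bearing C6.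

The product is one bridged bicyclic lactone that holds every atom of both molecules. C4 and C7 are its bridgeheads, each bonded to three ring atoms and one hydrogen. Three bridges link them: the carbonyl carbon with the ring oxygen, C3 with C2, and C1 with C6. C1, C4, C6 and C7 are stereocentres, each drawn with a defined configuration.

Electronic energies in the gas phase are used throughout; reaction energies are differences between the separate, relaxed molecules of the two sides; the geometries come from B3LYP-D3(BJ)/def2-SVP and stay the same at both levels.

This step's reaction energy reads -27.5 kcal/mol at B3LYP-D3(BJ)/def2-SVP and -31.8 kcal/mol at ωB97M-V/def2-TZVP; the shift is -4.3 kcal/mol.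

Among the 317 steps counted for this class, the median shift is -5.2 kcal/mol, with eight of ten between -6.4 kcal/mol and -4.2 kcal/mol; among those counted, this step lies inside that span.

With a further step of this class in hand, the reaction energy at ωB97M-V/def2-TZVP is estimated as the one at B3LYP-D3(BJ)/def2-SVP less 5.2 kcal/mol, give or take 1.2 kcal/mol (how far that span reaches from its median); the margin is on the shift between the two levels alone, not on how accurate either level is.

Worked on this step, -27.5 kcal/mol less 5.2 kcal/mol makes -32.7 kcal/mol; the value computed at ωB97M-V/def2-TZVP is -31.8 kcal/mol, 0.9 kcal/mol away, inside the margin.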